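I start with the drawing, `Cl[C:9](/[CH:7]=[CH:6]\[CH:2]=[CH2:8])=[CH2:1]`. Six carbons form an open chain. C1 is a methylene end, bonded to C9. C9 carries the chlorine. Then come C7, C6 and C2, each with one hydrogen. C8 is the other methylene end. The double bond between C6 and C7 is drawn cis, so C9 and C2 lie on the same side of it.

Now the product, `Cl[C:9]1=[CH:7][CH:6]=[CH:2][CH2:8][CH2:1]1`. A six-membered ring. I go through the bonds. C8-C1 forms. C8-C2 drops to a single bond. C2-C6 rises to a double bond. C6-C7 drops to a single bond. C7-C9 rises to a double bond. C9-C1 drops to a single bond. The chlorine stays on C9 throughout. It is not on either end that joins.

Before any number, I note what one would expect from the structures alone. The forecaster reasoned that the chlorine, placed on an inner carbon, should change the barrier only marginally. The forecaster thought that the open chain would rest in an extended form, so that part of the climb would be the cost of folding the ends toward each other. For the reaction energy, the forecaster argued that trading a pi bond for a sigma bond should release energy, and it reasoned that the loss of one unit of conjugation would take some of that back.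

Now I need an energy, and a convention for it. I fix this: unless something else is named, an energy here is an electronic energy at ωB97M-V/def2-TZVP on geometries from B3LYP-D3(BJ)/def2-SVP in the gas phase, and a barrier is counted from the reactant at its lowest located minimum.

For the climb to the saddle point the calculation finds a 26.9 kcal/mol barrier in electronic energy above the reactant at its lowest located minimum at ωB97M-V/def2-TZVP//B3LYP-D3(BJ)/def2-SVP in the gas phase. On that height, the blind forecast of 30.0 kcal/mol for the barrier in electronic energy above the reactant at its lowest located minimum at ωB97M-V/def2-TZVP//B3LYP-D3(BJ)/def2-SVP in the gas phase was 3.1 kcal/mol too high. Next the two sides of the equation. The blind forecast of -15.0 kcal/mol for the reaction energy in electronic energy between the separate, relaxed molecules of the two sides at ωB97M-V/def2-TZVP//B3LYP-D3(BJ)/def2-SVP in the gas phase was 9.0 kcal/mol too high.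

That was one way to quote the barrier. I walk through the kinds of energy. Zero-point energy is the vibrational energy that a molecule keeps even in its lowest vibrational state. With it added, I get a 26.8 kcal/mol barrier in electronic energy with zero-point energy above the reactant at its lowest located minimum at ωB97M-V/def2-TZVP//B3LYP-D3(BJ)/def2-SVP in the gas phase. The enthalpy comes next, with a 26.1 kcal/mol barrier in enthalpy above the reactant at its lowest located minimum at ωB97M-V/def2-TZVP//B3LYP-D3(BJ)/def2-SVP in the gas phase. Then the free energy: going from electronic energy to free energy (harmonic, 1 atm) at B3LYP-D3(BJ)/def2-SVP in the gas phase moves the barrier, counted from the reactant at its lowest located minimum, by 0.8 kcal/mol, which counts as about the same. With the other treatment of the low modes, the computed value is a 27.5 kcal/mol barrier in free energy (low modes after Grimme, 1 atm) above the reactant at its lowest located minimum at ωB97M-V/def2-TZVP//B3LYP-D3(BJ)/def2-SVP in the gas phase. The other standard state leaves me with a 27.7 kcal/mol barrier in free energy (harmonic, 1 M) above the reactant at its lowest located minimum at ωB97M-V/def2-TZVP//B3LYP-D3(BJ)/def2-SVP in the gas phase.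

Last question: from where do I count? There is a second starting point on this path, and from it the same saddle point stands as a 24.0 kcal/mol barrier in electronic energy above the minimum at the reactant end of the path at ωB97M-V/def2-TZVP//B3LYP-D3(BJ)/def2-SVP in the gas phase.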